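`[CH:7]#[N+:1][CH2-:4].CS[C:5](C)=[CH2:6]`

The two reactions differ in one group. The alkene carries a methylthio group on C5 in `[CH2:6]=[C:5](C)SC` and a formyl group on the same atom in `[CH2:6]=[C:5](C)C=O`; the methyl group on C5, the methylene end C6 and the partner `[CH:7]#[N+:1][CH2-:4]` stay as they are. In both reactions two bonds form, C7-C5 and C4-C6, while C5-C6 drops to a single bond and C7-N1 drops from a triple to a double bond. The products, `CS[C@@:5]1(C)[CH:7]=[N:1][CH2:4][CH2:6]1` and `C[C@@:5]1(C=O)[CH:7]=[N:1][CH2:4][CH2:6]1`, are five-membered rings. The varied group sits directly on an atom that gains a bond, and C6, the atom that takes the other new bond, is its neighbour.

Three questions are open. How high is the barrier with each group? How long is the new bond at C5 in each transition state, and how far has it come? What happens at the other new bond, on the neighbouring atom?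

For the barriers, energies are given in electronic energy at ωB97M-V/def2-TZVP//B3LYP-D3(BJ)/def2-SVP in the gas phase, unless something else is named, and a barrier is counted from the separated molecules. In the calculation, going from the formyl member to the methylthio member raises the barrier in electronic energy above the separated molecules at ωB97M-V/def2-TZVP//B3LYP-D3(BJ)/def2-SVP in the gas phase by 4.2 kcal/mol, from 3.8 kcal/mol to 8.0 kcal/mol. The same structures carry a second pair of barriers, and the barrier in electronic energy above the separated molecules at B3LYP-D3(BJ)/def2-SVP in the gas phase for the formyl member, 0.9 kcal/mol, is lower than that for the methylthio member, 5.3 kcal/mol.

Now the transition states, one bond at a time. The group stands on C5. The bond to ask about next is C7-C5. In the optimised structures, C7-C5 at the transition state of the formyl member, 2.54 Å, is longer than that bond at the transition state of the methylthio member, 2.42 Å. For how far each bond has come, the bond orders are of Wiberg's kind, in the IAO basis, at B3LYP-D3(BJ)/def2-SVP. The share of its change in bond order that C7-C5 has made at the transition state of the methylthio member, 23%, is larger than that at the transition state of the formyl member, 16%.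

Attention then moves one atom along. At the new bond on C6, C4-C6 at the transition state of the formyl member, 2.37 Å, is shorter than that bond at the transition state of the methylthio member, 2.44 Å. Its bond order is the next thing to look at, and the share of its change in bond order that C4-C6 has made at the transition state of the formyl member, 27%, and that at the transition state of the methylthio member, 26%, are about the same.

Each transition state can also be read on its own. C7-C5 at the transition state of the methylthio member, 2.42 Å, and C4-C6, 2.44 Å, are about the same, and C4-C6 and C7-C5 are about equally far along at the transition state of the methylthio member. With the other group on C5, C4-C6 at the transition state of the formyl member, 2.37 Å, is shorter than C7-C5, 2.54 Å. Along the path as a whole, the transition state is early in both members.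

The path ends at the two rings, and in the calculation the reaction energy in electronic energy between the separate, relaxed molecules of the two sides at ωB97M-V/def2-TZVP//B3LYP-D3(BJ)/def2-SVP in the gas phase for the formyl member, -71.4 kcal/mol, is higher than that for the methylthio member, -76.4 kcal/mol.

Which of these distances goes along with the barrier in this pair?

In this pair the lower barrier in electronic energy above the separated molecules at ωB97M-V/def2-TZVP//B3LYP-D3(BJ)/def2-SVP in the gas phase goes with the longer C7-C5 distance at the transition state.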